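The question is which bonds change in `N[C@@H:1]([CH:4]=O)[C@@H:6](O)[CH:8]=O>>N/[CH:1]=[CH:6]/O.O=[CH:8][CH:4]=O`, and how high the barrier of this step stands.

C1 bears an amino group, one hydrogen and a formyl group whose carbon is C4; its neighbour C6 bears a hydroxyl group, one hydrogen and a formyl group whose carbon is C8. A class means here the same pattern of bonds that form, break or change their order, between the same elements; its members are steps of two public data sets, computed anew.

The reactant `N[C@@H:1]([CH:4]=O)[C@@H:6](O)[CH:8]=O` is an open chain of four carbons, running C4, C1, C6, C8, with an aldehyde group at each end and the amino and hydroxyl groups on the two inner carbons. Both inner carbons are stereocentres as drawn. The two aldehyde carbons stand three bonds apart along the chain, and no bond joins them directly in the reactant.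

Four bonds change in this one step: two break, one forms and one changes its order. C1-C4 breaks and C6-C8 breaks, so each inner carbon loses its formyl group. C8-C4 forms, and this new bond joins the two formyl groups into the second product, `O=[CH:8][CH:4]=O`. C6-C1 rises to a double bond, which gives the first product, `N/[CH:1]=[CH:6]/O`, where C1 bears the amino group and one hydrogen and C6 bears the hydroxyl group and one hydrogen. At the saddle point the reacting atoms C1, C4, C8 and C6 form a ring of four atoms. No bond to nitrogen, oxygen or hydrogen stands among the changes, and both carbonyl groups pass through the step as drawn.

Gas phase, electronic energies, barriers from the minimum at the reactant end of the path; the geometries come from B3LYP-D3(BJ)/def2-SVP. 70.4 kcal/mol at M06-2X/def2-TZVP, 70.9 kcal/mol at ωB97M-V/def2-TZVP: this step's barrier moves by +0.5 kcal/mol between the two. The class's own record, 413 steps computed alike: a median move of +0.6 kcal/mol, eight of ten from -0.9 kcal/mol to +1.7 kcal/mol: this step lies inside that span. Add the class's median to a barrier at M06-2X/def2-TZVP: in eight of ten or more of these steps the sum lay within 1.5 kcal/mol of the barrier at ωB97M-V/def2-TZVP; on a next step of the class allow for as much. This step's own sum, 71.0 kcal/mol, misses its barrier at ωB97M-V/def2-TZVP by 0.1 kcal/mol: within the allowance; without the median added the miss is 0.5 kcal/mol; this step is itself among the 413 steps counted.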